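The bonds at stake can be read from the reaction as drawn, `Cl/[CH:5]=[CH:7]/[CH:6]=[CH2:8].O=C[C:3](F)=[CH2:4]>>O=C[C@:3]1(F)[CH2:8][CH:6]=[CH:7][C@@H:5](Cl)[CH2:4]1`. C8-C3 and C5-C4 are the new bonds, and they join the two ends of the four-carbon chain in `[CH2:8]=[CH:6]/[CH:7]=[CH:5]/Cl` to the two carbons of the double bond in `[CH2:4]=[C:3](F)C=O`. No pair of atoms loses its bond altogether. C3-C4 drops to a single bond, C8-C6 drops to a single bond, and C7-C5 drops to a single bond, while C6-C7 rises to a double bond. The result is the six-membered ring of `O=C[C@:3]1(F)[CH2:8][CH:6]=[CH:7][C@@H:5](Cl)[CH2:4]1`, in which C3 carries fluorine and the formyl group and C5 carries chlorine.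

The step drawn here, read from left to right, is a Diels-Alder reaction.

The saddle point of this step and the minima on both sides were optimised at B3LYP-D3(BJ)/def2-SVP, and every other level here is a single point on those structures. In the optimised saddle point the reacting atoms form a ring of six atoms, and its shape is exo, with the formyl group s-cis to the C3-C4 double bond. How high is the barrier to this saddle point? How far does the number differ from one level to the next?

Unless something else is named, barriers are counted from the separated molecules and given in electronic energy, in the gas phase, at B3LYP-D3(BJ)/def2-SVP. The level of the optimisation itself yields an 11.4 kcal/mol barrier at B3LYP-D3(BJ)/def2-SVP in the gas phase, in electronic energy, above the separated molecules. The first single point on these structures brings a 14.8 kcal/mol barrier at M06-2X/6-311+G(d,p)//B3LYP-D3(BJ)/def2-SVP in the gas phase, in electronic energy, above the separated molecules. The second single point brings a 17.5 kcal/mol barrier at ωB97X-D/6-311+G(d,p)//B3LYP-D3(BJ)/def2-SVP in the gas phase, in electronic energy, above the separated molecules.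

The energy of the whole step is a separate question, put to the minima on both sides. The level of the optimisation returns a reaction energy of -46.3 kcal/mol at B3LYP-D3(BJ)/def2-SVP in the gas phase, in electronic energy, between the separate, relaxed molecules of the two sides. The first single point comes to a reaction energy of -49.6 kcal/mol at M06-2X/6-311+G(d,p)//B3LYP-D3(BJ)/def2-SVP in the gas phase, in electronic energy, between the separate, relaxed molecules of the two sides. The second comes to a reaction energy of -49.4 kcal/mol at ωB97X-D/6-311+G(d,p)//B3LYP-D3(BJ)/def2-SVP in the gas phase, in electronic energy, between the separate, relaxed molecules of the two sides.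

There remains the barrier at each single point, set against the level of the optimisation, in the same order of levels. For the first single point, in electronic energy in the gas phase, the change from B3LYP-D3(BJ)/def2-SVP to M06-2X/6-311+G(d,p)//B3LYP-D3(BJ)/def2-SVP raises the barrier, counted from the separated molecules, by 3.4 kcal/mol. For the second, in electronic energy in the gas phase, the change from B3LYP-D3(BJ)/def2-SVP to ωB97X-D/6-311+G(d,p)//B3LYP-D3(BJ)/def2-SVP raises the barrier, counted from the separated molecules, by 6.1 kcal/mol.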